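`C[C:4](=O)[CH2:6][C:7](O)=[C:2](C)C`

C4-C2 forms and C6-C4 breaks. Those are the two bonds I have to deal with. I start from `C[C:4](=O)[CH2:6][C:7](O)=[C:2](C)C` and I want `C[C:4](=O)[C:2](C)(C)[C:7](O)=[CH2:6]`.

I read the reactant. C4 is the carbonyl carbon of the acetyl group. It hangs on the methylene C6. C6 is joined to C7, which bears the hydroxyl group. C7 is doubly bonded to C2, and C2 carries two methyl groups.

I read the product. The acetyl carbon C4 now stands on C2, beside the two methyl groups. C6 has become a terminal methylene. C6-C7 rises to a double bond. C7-C2 drops to a single bond. So the acetyl group moves from one end of the three-carbon unit C6, C7, C2 to the other end, and the double bond changes sides. The hydroxyl group stays on C7 throughout.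

What does the saddle point look like? The reacting atoms C4, C6, C7 and C2 form a ring of four atoms there. I commit to that picture and move on.

Now I need energies, and I fix the convention before anything else: what follows is electronic energy at B3LYP-D3(BJ)/def2-SVP in the gas phase wherever nothing else is named, with each barrier counted from the minimum at the reactant end of the path. The saddle point and the minima on both sides were optimised at that level. Every other level is a single point on those geometries.

My questions are these. How much does the dispersion term do to the barrier? What does going to each of the two other levels with their own basis set do? How high is the barrier at each level?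

The dispersion term comes up as my opening item: at B3LYP-D3(BJ)/def2-SVP, in electronic energy, the D3(BJ) dispersion term lowers the barrier, counted from the minimum at the reactant end of the path, by 2.3 kcal/mol.

Then the next level. The calculation finds that going from B3LYP-D3(BJ)/def2-SVP to M06-2X/def2-TZVP//B3LYP-D3(BJ)/def2-SVP, in electronic energy in the gas phase, raises the barrier, counted from the minimum at the reactant end of the path, by 2.7 kcal/mol.

Then the remaining one. Here going from B3LYP-D3(BJ)/def2-SVP to ωB97M-V/def2-TZVP//B3LYP-D3(BJ)/def2-SVP, in electronic energy in the gas phase, raises the barrier, counted from the minimum at the reactant end of the path, by 3.6 kcal/mol.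

With the shifts told, I write down the barriers themselves, level by level: the barrier in electronic energy above the minimum at the reactant end of the path in the gas phase, always with the saddle point and the minima on both sides as optimised at B3LYP-D3(BJ)/def2-SVP, comes to 53.8 kcal/mol at B3LYP-D3(BJ)/def2-SVP, 56.1 kcal/mol at B3LYP/def2-SVP, 56.5 kcal/mol at M06-2X/def2-TZVP and 57.3 kcal/mol at ωB97M-V/def2-TZVP.

That leaves the two ends of the path. At the geometry's own level I get a reaction energy of 1.4 kcal/mol in electronic energy between the minima at the two ends of the path at B3LYP-D3(BJ)/def2-SVP in the gas phase.

With the dispersion term left out, the single points give a reaction energy of 3.1 kcal/mol in electronic energy between the minima at the two ends of the path at B3LYP/def2-SVP//B3LYP-D3(BJ)/def2-SVP in the gas phase.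

For the next level the computed value is a reaction energy of 0.4 kcal/mol in electronic energy between the minima at the two ends of the path at M06-2X/def2-TZVP//B3LYP-D3(BJ)/def2-SVP in the gas phase.

I close with a reaction energy of 0.2 kcal/mol in electronic energy between the minima at the two ends of the path at ωB97M-V/def2-TZVP//B3LYP-D3(BJ)/def2-SVP in the gas phase.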